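Bonds to make and break in `[CH2:6]=[CH:7]CN(c1ncc(Br)c[c:3]1)C(=O)Nc1cccc2c1[C@H]1CC3(SCCS3)CCN1C2=O>>c1(cccc2C(=O)N3CCC4(SCCS4)C[C@@H]3c21)NC(=O)N1C[CH:7][CH2:6][c:3]2c1ncc(Br)c2`: C6-C3 forms, no bond breaks, and C6-C7 becomes a single bond. In kind, the step is a closure of a six-membered ring by an aryl radical onto an allyl group.

Reading the drawing, for later: C3 is a ring carbon of the bromopyridine that carries no hydrogen, and in the reactant it bears the open valence. One of its ring neighbours carries a urea nitrogen, the other a hydrogen, and bromine stands on the ring carbon two bonds from C3. C6 is the terminal methylene of the allyl group and C7 is its inner carbon, tied through a methylene to that same urea nitrogen. The other urea nitrogen carries the fused polycyclic part with its two-sulfur ring. In the product the open valence is on C7.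

Things to pin down: how far apart are C6 and C3 at the transition state, and how much has C6-C7 stretched there?

The reactant shows C6-C7 measuring 1.32 Å in the path's first minimum. At the saddle point the calculation gives C6-C3 at 2.30 Å in the transition structure and a C6-C7 distance of 1.35 Å in the transition state. The product has C6-C3 at 1.51 Å at the path's end and a C6-C7 distance of 1.48 Å in the path's last minimum.

Now the energies: how high is the climb, and where does the step end? For these numbers, gas-phase electronic energy is meant, measured from the starting minimum. The neural network potential OrbMol v2 yielded both energies and geometries. The ring closure has a barrier that comes to 7.6 kcal/mol. The closed ring comes with a reaction energy of -39.7 kcal/mol between the path's two minima. The barrier is that of a single initial conformer. The potential was trained to match ωB97M-V/def2-TZVPD.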